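`C[C:2]1=[CH:4]C[CH:3]=[CH:5]1.FC(F)[CH:8]=[O:1]`

Student: What does swapping the methyl group on C2 for a chloro group do to this cycloaddition?

Tutor: Start with what stays the same. In both reactions the partner is the aldehyde `[O:1]=[CH:8]C(F)F`, with its difluoromethyl group on C8. In both, the other molecule is a five-membered ring holding two carbon-carbon double bonds, C2-C4 and C3-C5. Here are the two reactions as drawn: `C[C:2]1=[CH:4]C[CH:3]=[CH:5]1.FC(F)[CH:8]=[O:1]>>C[C:2]1=[CH:5][C@@H:3]2C[C@H:4]1[O:1][C@@H:8]2C(F)F` for the methyl member and `Cl[C:2]1=[CH:4]C[CH:3]=[CH:5]1.FC(F)[CH:8]=[O:1]>>FC(F)[C@@H:8]1[C@H:3]2C[C@H:4]([C:2](Cl)=[CH:5]2)[O:1]1` for the chloro member. Read the atoms across the arrow. Two bonds form, C3-C8 and C4-O1. C2-C4, C3-C5 and C8-O1 each drop to a single bond, and C5-C2 rises to a double bond.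

Now the one difference, the group on C2. C2 forms no new bond of its own, but it is joined directly to C4, and C4 gains the bond to O1. The change therefore sits next to a reacting atom. That leaves some open questions. How high is the barrier in each member? Does the change reach C4-O1, the forming bond beside it? What about C3-C8, at the other end of the diene? And where does each reaction end?

Unless something else is named, barriers are counted from the separated molecules and given in electronic energy, in the gas phase, at ωB97M-V/def2-TZVP//B3LYP-D3(BJ)/def2-SVP. For the barrier, going from the methyl member to the chloro member raises the barrier in electronic energy above the separated molecules at ωB97M-V/def2-TZVP//B3LYP-D3(BJ)/def2-SVP in the gas phase by 1.6 kcal/mol, from 13.0 kcal/mol to 14.6 kcal/mol.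

Now look at each transition state in turn. In the methyl member the reacting atoms form a ring of six atoms, endo. In the chloro member they form a ring of six atoms, endo. The bond orders are of Wiberg's kind, in the IAO basis and the charges are IAO charges, at B3LYP-D3(BJ)/def2-SVP. Take the two forming bonds, C4-O1 beside the changed group and C3-C8 across from it, and set them against each other within each member. At the transition state of the methyl member, C3-C8 is further along than C4-O1, and C3-C8 is further along than C4-O1 at the transition state of the chloro member. As for the place of the saddle point on the path, the transition state is central in both members.

Now put the two members side by side: the two members are about the same in the mean share of their change in bond order that the two forming bonds have made, the charge on C3, the charge on C4, the charge on C8, the charge on O1 and the synchronicity, all at the transition state.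

Where does each reaction end? The reaction energy in electronic energy between the separate, relaxed molecules of the two sides at ωB97M-V/def2-TZVP//B3LYP-D3(BJ)/def2-SVP in the gas phase for the methyl member, -19.8 kcal/mol, is lower than that for the chloro member, -18.6 kcal/mol.

Last, side by side again, the barrier in electronic energy above the separated molecules at B3LYP-D3(BJ)/def2-SVP in the gas phase for the chloro member, 10.3 kcal/mol, is higher than that for the methyl member, 8.7 kcal/mol.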